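Consider first what stands on the reacting atoms. In `CC(C)(C)[N+:7](=[CH2:9])[O-:8]` the nitrogen N7 bears a tert-butyl group and a formal positive charge, O8 carries the formal negative charge, and C9 is a methylene end. In `CO[CH:5]=[CH2:1]` a methoxy group sits on C5, while C1 is a methylene end. The step as drawn is `CC(C)(C)[N+:7](=[CH2:9])[O-:8].CO[CH:5]=[CH2:1]>>CO[C@H:5]1[CH2:9][N:7](C(C)(C)C)[O:8][CH2:1]1`. As drawn, from left to right, this step is a 1,3-dipolar cycloaddition of a nitrone to an alkene.

Reading the two sides against each other, two bonds form, C9-C5 and O8-C1, and a ring of five atoms closes, made up of C5, C9, N7, O8 and C1. C9-N7 drops to a single bond, and C5-C1 drops to a single bond. The methoxy group stays on C5, and the tert-butyl group stays on N7. The saddle point under discussion is the exo one.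

One saddle point, then, and several questions about its height. How high does it stand? From which starting point is that height counted? How far does the figure move when the level of theory changes on the same geometries, and how far when a continuum solvent enters?

A convention comes first: unless the sentence names something else, read every energy as electronic energy at ωB97M-V/def2-TZVP on geometries from B3LYP-D3(BJ)/def2-SVP in the gas phase and every barrier as measured from the separated molecules. The exo saddle point then carries a barrier that comes to 20.7 kcal/mol in electronic energy above the separated molecules at ωB97M-V/def2-TZVP//B3LYP-D3(BJ)/def2-SVP in the gas phase. The same saddle point also has a barrier that comes to 26.1 kcal/mol in electronic energy above the complex of the two partners at ωB97M-V/def2-TZVP//B3LYP-D3(BJ)/def2-SVP in the gas phase. How far apart do the two zeros lie on the level of the geometries themselves? Counted from the complex of the two partners the barrier in electronic energy at B3LYP-D3(BJ)/def2-SVP in the gas phase is 7.8 kcal/mol higher than counted from the separated molecules. One caution: in a basis of this size each partner borrows the other's basis functions once the two are close, which lowers the complex and the transition state by a few kcal/mol against the separated molecules (basis-set superposition).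

The level of theory is the next thing to vary, with every structure held as optimised. On the geometries optimised at B3LYP-D3(BJ)/def2-SVP, the saddle point's and those of the minima on both sides, the barrier in electronic energy above the separated molecules in the gas phase comes to 15.8 kcal/mol at B3LYP-D3(BJ)/def2-SVP, 21.4 kcal/mol at M06-2X/def2-TZVP, 14.3 kcal/mol at PBE0-D3(BJ)/def2-SVP, 20.4 kcal/mol at ωB97X-D/6-311+G(d,p) and 20.7 kcal/mol at ωB97M-V/def2-TZVP. Each level also has its shift against the level of the geometries. With B3LYP-D3(BJ)/def2-SVP as the reference, M06-2X/def2-TZVP//B3LYP-D3(BJ)/def2-SVP gives a barrier, counted from the separated molecules, that is 5.6 kcal/mol higher, in electronic energy in the gas phase. Next to it, with B3LYP-D3(BJ)/def2-SVP as the reference, ωB97X-D/6-311+G(d,p)//B3LYP-D3(BJ)/def2-SVP gives a barrier, counted from the separated molecules, that is 4.6 kcal/mol higher, in electronic energy in the gas phase. For the third level, with B3LYP-D3(BJ)/def2-SVP as the reference, PBE0-D3(BJ)/def2-SVP//B3LYP-D3(BJ)/def2-SVP gives a barrier, counted from the separated molecules, that is 1.5 kcal/mol lower, in electronic energy in the gas phase.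

Solvent comes last. At B3LYP-D3(BJ)/def2-SVP, in electronic energy, a conductor-like polarizable continuum model of toluene in place of the gas phase raises the barrier, counted from the separated molecules, by 1.4 kcal/mol. A second solvent enters under two models. At B3LYP-D3(BJ)/def2-SVP, in electronic energy, a conductor-like polarizable continuum model of acetonitrile in place of the gas phase raises the barrier, counted from the separated molecules, by 2.7 kcal/mol. Beside it, at B3LYP-D3(BJ)/def2-SVP, in electronic energy, the SMD (solvation model based on density) continuum model of acetonitrile in place of the gas phase raises the barrier, counted from the separated molecules, by 1.8 kcal/mol.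

Where does the step lead? It ends in the ring `CO[C@@H]1CON(C(C)(C)C)C1`. The step has a -21.5 kcal/mol reaction energy in electronic energy between the minima at the two ends of the path at ωB97M-V/def2-TZVP//B3LYP-D3(BJ)/def2-SVP in the gas phase. The same path shows a -15.5 kcal/mol reaction energy in electronic energy between the minima at the two ends of the path at B3LYP-D3(BJ)/def2-SVP in the gas phase.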